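`C/[N:6]=[N+:3](\C)[N-:9]C(=O)C(F)(F)F.C1CC1[CH:5]=[CH2:8]>>C[N:6]1[N:3](C)[N:9](C(=O)C(F)(F)F)[C@H:5](C2CC2)[CH2:8]1`

`C/[N:6]=[N+:3](\C)[N-:9]C(=O)C(F)(F)F.COC[CH:5]=[CH2:8]>>COC[C@H:5]1[N:9](C(=O)C(F)(F)F)[N:3](C)[N:6](C)[CH2:8]1`

One class holds both reactions shown: taken from left to right as drawn, either one is a 1,3-dipolar cycloaddition of an azimine to an alkene.

One swap separates the two: the group on C5 is cyclopropyl in the cyclopropyl member and methoxymethyl in the methoxymethyl member. Left-hand side, both members: two molecules. One is the azimine, a chain of three nitrogens, N6, N3 and N9, with a methyl group on N6, a methyl group on N3 and a trifluoroacetyl group on N9. N6 and N3 are joined by a double bond; N3 carries a formal plus charge and N9 a formal minus charge. The other molecule is the alkene, with C5 and C8 joined by a double bond; C8 is the methylene end and C5 holds the group. Right-hand side, both members: one molecule, with a five-membered ring of N6, N3, N9, C5 and C8, and the formal charges gone. Two bonds form: N6-C8 and N9-C5. N6-N3 drops to a single bond, and C8-C5 drops to a single bond. Now the group's place. It is bonded straight to C5 on both sides, so it stands on an atom whose bonds change. The cyclopropyl member's group joins C5 through a carbon of its three-membered ring. The methoxymethyl member's group joins C5 through its methylene carbon, and its oxygen is two bonds away from C5.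

Reaction energies are ranked with their signs, the more negative being the lower, and not ranked at 1.0 kcal/mol or less apart; one definition serves both members: right-hand side less left-hand side, taken between the separate, relaxed molecules of the two sides; the structures of reactants and products were optimised once, at B3LYP-D3(BJ)/def2-SVP, and their harmonic frequencies come from that level too; what is compared throughout is the reaction energy at B3LYP-D3(BJ)/def2-SVP in the gas phase; free energy is meant at 298.15 K, with each molecule as an ideal gas at 1 atm; both reactions join two molecules into one; the entropy lost with the free motion of two molecules enters only the free energy, with a plus sign.

Taken in electronic energy, the reaction energy is -45.8 kcal/mol in the cyclopropyl member's case and -51.5 kcal/mol in the methoxymethyl member's: a difference of 5.7 kcal/mol, and the methoxymethyl member lies lower.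

The cyclopropyl member has a reaction energy of -26.0 kcal/mol in free energy, the methoxymethyl member one of -31.6 kcal/mol: a difference of 5.6 kcal/mol, and the methoxymethyl member lies lower.

The methoxymethyl member's reaction energy less the cyclopropyl member's equals the energy of an exchange on paper, in which the methoxymethyl member's reaction runs forwards and the cyclopropyl member's backwards.

The cyclopropyl member's reaction energy shifts by +19.8 kcal/mol between electronic energy and free energy; the methoxymethyl member's shifts by +19.9 kcal/mol: the difference goes from -5.7 kcal/mol to -5.6 kcal/mol, a change of 0.1 kcal/mol.

Within the class (289 counted pairs from 214 reactions), the median sizes are 19.2 kcal/mol for the shift of a reaction energy and 0.6 kcal/mol for the change of a difference; in eight pairs out of ten the change stays at 1.0 kcal/mol or less; of 224 pairs with a lower member in electronic energy, that member is still the lower in free energy in 208, the other one in none, and the call is too close in 16; that count includes this pair.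

In the case of one more pair from this class, the difference in electronic energy serves as the estimate in free energy, to within 1.0 kcal/mol eight times out of ten; the lower member stays the lower in 208 of 224 pairs that can be ranked; for a single reaction energy the median shift is 19.2 kcal/mol, two times the difference's 0.6 kcal/mol or more; the counts compare one setting with the other and give no verdict on the harmonic treatment.

This pair: a change of 0.1 kcal/mol in the difference, within the 1.0 kcal/mol that covers eight pairs in ten; in electronic energy as in free energy, the lower reaction energy belongs to the methoxymethyl member.

How often such an estimate holds was counted on some computed cases of the class; for further cases it may hold less often.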